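Read as drawn, the diene `CS(=O)(=O)/[CH:4]=[CH:3]/[CH:1]=[CH2:9]` carries a methylsulfonyl group on its terminal carbon C4, attached through sulfur, and C3 next to it bears hydrogen alone. At the other end of the diene stands C9, a bare methylene bonded to C1. The dienophile `N#C/[CH:7]=[CH:5]\C#N` has one cyano group on C5 and one on C7, and the two are drawn cis across the C7-C5 double bond. The four carbons that must bond to a partner can be sorted by their substituents: C4 bears the sulfonyl group, C5 and C7 each bear a cyano group, and C9 bears none.

Two new bonds join the partners: C9-C7 forms at one end, and C4-C5 forms at the other. In the same step C1-C3 rises to a double bond, while C9-C1, C3-C4 and C7-C5 each drop to a single bond. Both paths make and change these same bonds. At the transition state of each path the reacting atoms form a ring of six atoms, and the paths go by the names exo and endo. The exo path leads to `CS(=O)(=O)[C@H:4]1[CH:3]=[CH:1][CH2:9][C@H:7](C#N)[C@@H:5]1C#N` and the endo path to `CS(=O)(=O)[C@@H:4]1[CH:3]=[CH:1][CH2:9][C@H:7](C#N)[C@@H:5]1C#N`. As drawn, these two products have the same connectivity and differ in the configuration at C4, the carbon bearing the methylsulfonyl group.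

What would the structures alone lead one to expect of the two barriers? The forecaster reasoned that overlap of the cyano groups with the inner diene carbons would be weak for this diene. The forecaster argued that the sulfonyl oxygens and the cyano nitrogens would both carry negative character. It reasoned that bringing these atoms close on the endo path would add electrostatic repulsion. The forecaster expected that the exo path would have the lower barrier.

What follows is electronic energy at ωB97M-V/def2-TZVP on geometries from B3LYP-D3(BJ)/def2-SVP in the gas phase wherever nothing else is named, with each barrier counted from the separated molecules. The blind forecast that the exo path would have the lower barrier does not hold: the barrier in electronic energy above the separated molecules at ωB97M-V/def2-TZVP//B3LYP-D3(BJ)/def2-SVP in the gas phase on the endo path, 18.5 kcal/mol, and that on the exo path, 18.6 kcal/mol, are about the same.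

Next come the two transition states themselves, one path at a time. By bond order is meant the Wiberg bond order in the IAO basis, by charge the IAO charge, at B3LYP-D3(BJ)/def2-SVP. The exo structure has its two new bonds still open. C9-C7 at the exo transition state, 2.19 Å, is shorter than C4-C5, 2.29 Å. The optimised endo structure has the same pair of bonds: C4-C5 at the endo transition state, 2.27 Å, is longer than C9-C7, 2.21 Å. Set beside these lengths, C9-C7 and C4-C5 are about equally far along at the exo transition state, and at the endo transition state, C9-C7 and C4-C5 are about equally far along. The transition state is early in both paths.

Returning to the two barriers, the barrier in electronic energy above the separated molecules at ωB97M-V/def2-TZVP//B3LYP-D3(BJ)/def2-SVP in the gas phase of the exo path and that of the endo path lie 0.1 kcal/mol apart, which counts as about the same. The endo path and the exo path lie too close to name a winner.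

The products offer a further comparison. Each has a ring of six atoms holding the C1-C3 double bond, with the methylsulfonyl group on C4 and cyano groups on C5 and C7. For these two products, the reaction energy in electronic energy between the separate, relaxed molecules of the two sides at ωB97M-V/def2-TZVP//B3LYP-D3(BJ)/def2-SVP in the gas phase on the endo path, -47.5 kcal/mol, and that on the exo path, -48.1 kcal/mol, are about the same.

Four atoms carry the new bonds: C4, C5, C7 and C9. For these atoms and their two distances, the two paths are about the same in the C9-C7 distance, the C4-C5 distance, the charge on C9, the charge on C4, the charge on C7 and the charge on C5, all at the transition state.

One last comparison stays with the barriers. The barrier in electronic energy above the separated molecules at B3LYP-D3(BJ)/def2-SVP in the gas phase on the endo path, 10.7 kcal/mol, and that on the exo path, 10.1 kcal/mol, are about the same.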